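As drawn in `C[C:8]#[N+:6][CH2-:9].C[C:4]#[C:7]c1ccccc1Cl>>C[C:8]1=[N:6][CH2:9][C:7](c2ccccc2Cl)=[C:4]1C`, C8 and C4 each carry a methyl group, C7 carries a phenyl ring with a chlorine on the ring carbon next to the point of attachment, and C9 is a methylene end.

As drawn, from left to right, this step is a 1,3-dipolar cycloaddition of a nitrile ylide to an alkyne.

What is each molecule on the left? `[CH2-:9][N+:6]#[C:8]C` is the nitrile ylide, a chain of C8, N6 and C9 in which a triple bond joins C8 to N6. N6 holds the formal positive charge and C9 the formal negative charge. `C[C:4]#[C:7]c1ccccc1Cl` is the alkyne, with its triple bond between C4 and C7.

What stands on the right? `CC1=NCC(c2ccccc2Cl)=C1C` is one molecule, a single five-membered ring with one nitrogen in it. It has no formal charges.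

Which bonds are new? Two bonds form. C8-C4 joins the ylide carbon that bears a methyl group to the alkyne carbon that bears the other methyl group. C9-C7 joins the methylene end to the alkyne carbon that bears the chlorinated phenyl ring.

Which bonds are gone? No drawn bond is lost outright. C4-C7 drops to a double bond, and the triple bond of the ylide is drawn as a double bond between C8 and N6 in the product.

Throughout this class two molecules become one; the two reaction energies told here are taken between the separate, relaxed molecules of the two sides, as the product side's energy less the reactant side's; geometries, harmonic frequencies and energies are all computed at B3LYP-D3(BJ)/def2-SVP in the gas phase. The correction of this step is +5.4 kcal/mol: its reaction energy is -90.6 kcal/mol in electronic energy and -85.2 kcal/mol with zero-point energy. The correction is a change in zero-point energy, the energy that every vibration keeps even at absolute zero: two molecules end as one, so free motion has turned into further vibrations, and the product side holds more zero-point energy. Leaving the class aside and counting all 22,029 computed steps in which two molecules become one, none larger than 28 non-hydrogen atoms, the median correction is +4.5 kcal/mol, four in five from +3.4 kcal/mol to +5.6 kcal/mol; where no class is known, add 4.5 kcal/mol to the electronic reaction energy and keep a margin of 1.1 kcal/mol. That margin comes from the classes counted, most of them cycloadditions, and holds less often outside them. In this class by itself 296 steps are counted: a median correction of +5.7 kcal/mol, with four in five from +5.4 kcal/mol to +6.4 kcal/mol; this step lies at the lower end of that range. The reaction energy with zero-point energy of a further step of this class is estimated by its electronic reaction energy plus 5.7 kcal/mol, the margin being 0.7 kcal/mol, that range's farthest reach from its median; a margin here is on the correction alone, not on the reaction energy's own accuracy. On this step the coarser rule gives -86.1 kcal/mol against -85.2 kcal/mol computed: 0.9 kcal/mol apart, inside the coarser rule's margin of 1.1 kcal/mol. The class's rule yields -90.6 kcal/mol plus 5.7 kcal/mol, that is -84.9 kcal/mol, and leaves 0.3 kcal/mol to the computed -85.2 kcal/mol: inside the class's margin of 0.7 kcal/mol; on this step the class's rule is the closer of the two.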